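How far along its path does the saddle point of this step lie, and does the step go with its class? The answer begins at the reactant end of the path, before any bond has started to change. The reaction as drawn is `C[C:2]#[N+:7][C-:6](F)[CH:8]=[CH2:1]>>C[C:2]1=[N:7][C:6](F)=[CH:8][CH2:1]1`. The step drawn here, read from left to right, is a 1,5-electrocyclisation of a C-vinyl nitrile ylide.

The reactant is an open chain. Its backbone runs from a methyl group through C2, N7, C6 and C8 to the methylene end C1. As drawn, C2 is joined to N7 by a triple bond, and N7 carries a formal positive charge. C6 carries the formal negative charge and is joined to N7 by a single bond. Besides N7, C6 holds two further partners: a fluorine atom and the vinyl group made up of C8 and C1. C8 and C1 are joined by a double bond; C8 has one hydrogen and C1 has two. C2 has no hydrogen. In this drawing C1 and C2 are the two ends of the backbone between which no bond exists yet, and the molecule has no ring.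

The product is a five-membered ring of C2, N7, C6, C8 and C1, drawn with no formal charges. In it a double bond joins C2 and N7, and a second double bond joins C6 and C8. C1 is now a ring methylene, singly bonded to both C8 and C2. The methyl group stays on C2, the fluorine atom stays on C6, and no hydrogen changes its carbon.

Laying the two drawings side by side gives the bond changes. C2-C1 forms, and this new bond closes the ring. C6-C8 rises to a double bond. C8-C1 drops to a single bond. C6-N7 is drawn as a single bond on both sides. No bond of the reactant is lost outright: every atom keeps each neighbour it had.

Two substituents stand at the atoms of this change, beyond the vinyl group that the class name already gives. The methyl group is on C2, at one end of the forming bond, whose other end, C1, carries only hydrogens. The fluorine atom is on C6, the carbon bonded to both N7 and C8.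

A bond's progress is the share made of its change in Wiberg bond order from end to end of the path; the energies, electronic, in the gas phase, at B3LYP-D3(BJ)/def2-SVP, count from the minimum at the reactant end of the path. The barrier comes to 10.1 kcal/mol, the reaction energy to -46.5 kcal/mol. The saddle point has C2-C1 at 2.48 Å (bond order 0.31). At the saddle point the forming bond has come 24% of its way; its class, 66 steps computed alike, has a median of 25%, with eight of ten from 24% to 25%: this step lies at the lower edge of that span, within a point of its end. These steps split at their median reaction energy, -42.9 kcal/mol: the more downhill half has its saddle points at a median of 24%, the other half at 25%: within a point of each other: in this class the two halves do not part; this step is of the more downhill half. Its class beside two others computed alike, in the order of their median reaction energies; each gives that median and the median of how far the bonds have come at the saddle points: this step's class, 66 steps: -42.9 kcal/mol, 25%; a 1,3-dipolar cycloaddition of an azide to an alkene, 470 steps: -20.4 kcal/mol, 35%; a loss of dinitrogen from a diazirine to a carbene, 54 steps: +2.2 kcal/mol, 37%. Within one point of the median of this step's class: there lie eight of ten or more of its steps, and so much a next step of the class has to allow for. With the geometries unchanged, a better level, ωB97M-V/def2-TZVP, gives this step a reaction energy of -54.9 kcal/mol. At ωB97M-V/def2-TZVP the median reaction energy for this step's class would be about -51 kcal/mol in place of -42.9 kcal/mol. At ωB97M-V/def2-TZVP the median reaction energy for the loss of dinitrogen from a diazirine to a carbene would be about -3 kcal/mol in place of +2.2 kcal/mol, so over half of the steps counted for it are downhill, not uphill.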